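I start with what is drawn. The reactant is `C1[C@@H]2C[C@@H:8]2[CH2:3][O:7]1`. A five-membered ether ring shares an edge with a cyclopropane. C3 is a ring carbon that carries H3. On one side it is bonded to the oxygen O7, on the other to C8. C8 is one of the two carbons that belong to both rings.

Now the product, `C(C1C[CH2:8]1)[O+:7]=[CH-:3]`. The five-membered ring is gone. The cyclopropane is still there, as a substituent on an open chain. C3 sits at the chain's end, bonded only to O7 and one hydrogen, with a formal negative charge. O7 carries the formal positive charge.

I list the changes. C3-C8 breaks. C3-H3 breaks. C8-H3 forms. The three reacting atoms C3, H3 and C8 make a ring of three atoms at the transition state. I commit to that picture: one hydrogen moves between two neighbouring carbons while the bond between those carbons goes.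

What would one expect from the structures alone? The forecaster reasoned that the step is a carbene insertion read backwards. It reasoned that a carbon-carbon bond and a carbon-hydrogen bond are traded for a divalent carbon and one new carbon-hydrogen bond, so the barrier should be very costly. The forecaster thought that the oxygen would help by donating to C3. It expected the surviving cyclopropane to give back next to nothing. The forecaster expected a late transition state, close to the open product. The forecaster pictured the ring bond stretching first and the hydrogen swinging over afterwards. It held that the loss of one bond to hydrogen and the gain of the other would go together. That sequence should give the path two stages.

Now I walk the path. I fix my conventions: what follows is electronic energy at B3LYP-D3(BJ)/def2-SVP in the gas phase wherever nothing else is named, with each barrier counted from the minimum at the reactant end of the path. Also, by bond order is meant the Wiberg bond order in the IAO basis.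

How high is the top? The calculation gives a barrier of 84.1 kcal/mol in electronic energy above the minimum at the reactant end of the path at B3LYP-D3(BJ)/def2-SVP in the gas phase. Beside it stands a barrier of 86.2 kcal/mol in electronic energy above the minimum at the reactant end of the path at ωB97M-V/def2-TZVP//B3LYP-D3(BJ)/def2-SVP in the gas phase. On the height: the blind forecast of 75.0 kcal/mol for the barrier in electronic energy above the minimum at the reactant end of the path at B3LYP-D3(BJ)/def2-SVP in the gas phase came out 9.1 kcal/mol too low.

Where on the path is that top? The calculation says that the transition state lies at 38% of the stretch of the path in which the bonds change. On its position: the blind forecast that the transition state would be late does not hold: judged by how far the bond changes have come, the transition state is central.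

Next I want to see the hydrogen just past the top. How is it held between its two carbons, and how wide is the gap between them? The calculation shows that 50% into the stretch of the path in which the bonds change, the electronic energy at B3LYP-D3(BJ)/def2-SVP in the gas phase stands at 82.2 kcal/mol above the minimum at the reactant end of the path; C8-H3 is 1.18 Å long (bond order 0.63), C3-H3 is 1.44 Å long (0.30), C3-C8 is 2.26 Å long (0.30).

I move on to the shape of the path. Is there a pause between ring opening and hydrogen shift? On that: the blind forecast that the path would run in two stages does not hold: the path runs in one stage.

Then the sequence of the two bonds to hydrogen. On that: the forecast that the two bonds would change together along the path is left without a verdict here.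

One thing is left to look at. I go to the product end of the stretch and check where H3 has settled, how wide the gap between C3 and C8 has become, and what the energy is there. The calculation shows that 97% into the stretch of the path in which the bonds change, the electronic energy at B3LYP-D3(BJ)/def2-SVP in the gas phase stands at 72.3 kcal/mol above the minimum at the reactant end of the path; C8-H3 is 1.11 Å long (bond order 0.89), C3-H3 is 1.97 Å long (0.06), C3-C8 is 2.71 Å long (0.06).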